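`CC(C)O[C:4]1=[C:7](C(F)(F)F)[C@H:9]2CC[C@@H:2]1[C:5]2=[O:3]`

Two bonds break: C9-C5 and C2-C5, as drawn in `CC(C)O[C:4]1=[C:7](C(F)(F)F)[C@H:9]2CC[C@@H:2]1[C:5]2=[O:3]>>CC(C)O[C:4]1=[CH:2]CC[CH:9]=[C:7]1C(F)(F)F.[C-:5]#[O+:3]`. In the ketone, C5 carries O3 and bridges C9 and C2 across a ring of six carbons. The isopropoxy group stands on C4 and the trifluoromethyl group on C7. C9-C7 rises to a double bond, C4-C2 rises to a double bond, C5-O3 rises to a triple bond, and C7-C4 drops to a single bond. C5 and O3 leave as carbon monoxide.

As drawn, from left to right, this step is a cheletropic loss of carbon monoxide from a cyclic ketone to a diene.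

Note for later: the saddle point and the minima on both sides were optimised at B3LYP-D3(BJ)/def2-SVP in gas phase. Every other level here is a single point on those structures. Open questions: how high is the saddle point above the ketone, how far does that number shift from level to level, and what separates the two sides of the step?

Convention for these notes: energies are given in electronic energy at B3LYP-D3(BJ)/def2-SVP in the gas phase and a barrier is counted from the reactant at its lowest located minimum, unless something else is named.

Shifts come before any barrier. Start with the dispersion term.

At B3LYP-D3(BJ)/def2-SVP, in electronic energy, the D3(BJ) dispersion term moves the barrier, counted from the reactant at its lowest located minimum, by 0.8 kcal/mol: the two values count as about the same.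

With a change of basis set alone, from B3LYP-D3(BJ)/def2-SVP to B3LYP-D3(BJ)/def2-TZVP//B3LYP-D3(BJ)/def2-SVP the barrier, counted from the reactant at its lowest located minimum, falls by 3.7 kcal/mol; both barriers are in electronic energy in the gas phase.

With a change of functional on the basis set of the geometry, from B3LYP-D3(BJ)/def2-SVP to PBE0-D3(BJ)/def2-SVP//B3LYP-D3(BJ)/def2-SVP the barrier, counted from the reactant at its lowest located minimum, rises by 6.4 kcal/mol; both barriers are in electronic energy in the gas phase.

Two levels remain, and they share a functional. For the one with the other basis set, from B3LYP-D3(BJ)/def2-SVP to ωB97X-D/6-311+G(d,p)//B3LYP-D3(BJ)/def2-SVP the barrier, counted from the reactant at its lowest located minimum, rises by 5.0 kcal/mol; both barriers are in electronic energy in the gas phase.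

For the one on the basis set of the geometry, from B3LYP-D3(BJ)/def2-SVP to ωB97X-D/def2-SVP//B3LYP-D3(BJ)/def2-SVP the barrier, counted from the reactant at its lowest located minimum, rises by 7.5 kcal/mol; both barriers are in electronic energy in the gas phase.

Now the barriers themselves, in the same order of levels. In the calculation, the barrier in electronic energy above the reactant at its lowest located minimum in the gas phase, always with the saddle point and the minima on both sides as optimised at B3LYP-D3(BJ)/def2-SVP, comes to 35.0 kcal/mol at B3LYP-D3(BJ)/def2-SVP, 35.8 kcal/mol at B3LYP/def2-SVP, 31.3 kcal/mol at B3LYP-D3(BJ)/def2-TZVP, 41.4 kcal/mol at PBE0-D3(BJ)/def2-SVP, 40.0 kcal/mol at ωB97X-D/6-311+G(d,p) and 42.5 kcal/mol at ωB97X-D/def2-SVP.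

Next, the two sides of the step as separate molecules, again in that order. For the ketone going to the diene and carbon monoxide, the calculation finds a reaction energy of 11.2 kcal/mol between the separate, relaxed molecules of the two sides, in electronic energy at B3LYP-D3(BJ)/def2-SVP in the gas phase. With the dispersion term off, the entry is a reaction energy of 6.6 kcal/mol between the separate, relaxed molecules of the two sides, in electronic energy at B3LYP/def2-SVP//B3LYP-D3(BJ)/def2-SVP in the gas phase. The next entry is a reaction energy of 4.2 kcal/mol between the separate, relaxed molecules of the two sides, in electronic energy at B3LYP-D3(BJ)/def2-TZVP//B3LYP-D3(BJ)/def2-SVP in the gas phase. Then comes a reaction energy of 21.5 kcal/mol between the separate, relaxed molecules of the two sides, in electronic energy at PBE0-D3(BJ)/def2-SVP//B3LYP-D3(BJ)/def2-SVP in the gas phase. After that stands a reaction energy of 10.3 kcal/mol between the separate, relaxed molecules of the two sides, in electronic energy at ωB97X-D/6-311+G(d,p)//B3LYP-D3(BJ)/def2-SVP in the gas phase. The closing entry is a reaction energy of 14.8 kcal/mol between the separate, relaxed molecules of the two sides, in electronic energy at ωB97X-D/def2-SVP//B3LYP-D3(BJ)/def2-SVP in the gas phase.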